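`C[Si](C)(C)/[CH:10]=[CH:3]\C.C[C:4](=[O:5])[O:7][OH:6]>>C[Si](C)(C)[C@H:10]1[C@@H:3](C)[O:6]1.C[C:4]([OH:5])=[O:7]`

`C/[CH:3]=[CH:10]\c1cc(F)cc(F)c1.C[C:4](=[O:5])[O:7][OH:6]>>C[C@@H:3]1[C@H:10](c2cc(F)cc(F)c2)[O:6]1.C[C:4]([OH:5])=[O:7]`

The two reactions shown share their class: either one, taken from left to right as drawn, is an epoxidation of an alkene by a peracid (the Prilezhaev reaction).

One change between the two: the group on C10, a trimethylsilyl group in the trimethylsilyl member, a 3,5-difluorophenyl group in the 3,5-difluorophenyl member. Left-hand side, both members: an alkene with its double bond between C3 and C10, plus the peracid, where C4 carries O5 as the carbonyl oxygen and O7 as a single-bonded oxygen, O7 is bonded to O6, and O6 carries H6. Right-hand side, both members: an epoxide and acetic acid. The epoxide is a three-membered ring holding one oxygen. Its ring atoms are C3, C10 and O6. The acetic acid holds C4, O5, O7 and H6.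

Now the bookkeeping. New on the right-hand side are C3-O6, C10-O6 and H6-O5. Gone are O6-H6 and O6-O7. C3-C10 drops to a single bond, C4-O5 drops to a single bond, and O7-C4 rises to a double bond.

Where the changed group sits: directly on C10, an atom whose bonds change, as an alkene carbon on the left-hand side and as an epoxide ring carbon on the right-hand side. In the trimethylsilyl member, silicon is the atom bonded to C10. In the 3,5-difluorophenyl member, a carbon of the phenyl ring is bonded to C10, and the two fluorines stand further off on that ring.

At neither level is a structure relaxed again: reactants and products stand as optimised at B3LYP-D3(BJ)/def2-SVP; either member's reaction energy is a difference between the separate, relaxed molecules of the two sides: right-hand side less left-hand side; reaction energies are ranked with their signs, the more negative being the lower, and not ranked at 1.0 kcal/mol or less apart; only the level changes; the reaction energies stay electronic and in the gas phase.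

At M06-2X/def2-TZVP the reaction energy of the trimethylsilyl member is -51.5 kcal/mol and that of the 3,5-difluorophenyl member -54.9 kcal/mol; the difference comes to 3.4 kcal/mol, and the lower value belongs to the 3,5-difluorophenyl member.

The reaction energies at ωB97M-V/def2-TZVP are -48.2 kcal/mol (the trimethylsilyl member) and -52.1 kcal/mol (the 3,5-difluorophenyl member); the 3,5-difluorophenyl member's reaction energy is the lower of the two, by 3.9 kcal/mol.

The 3,5-difluorophenyl member's reaction energy less the trimethylsilyl member's equals the energy of an exchange on paper, in which the 3,5-difluorophenyl member's reaction runs forwards and the trimethylsilyl member's backwards.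

The trimethylsilyl member's reaction energy shifts by +3.3 kcal/mol between M06-2X/def2-TZVP and ωB97M-V/def2-TZVP; the 3,5-difluorophenyl member's shifts by +2.8 kcal/mol; with its sign, the difference is -3.4 kcal/mol before and -3.9 kcal/mol after the change, 0.5 kcal/mol apart.

The count for this class covers 570 pairs built from 412 reactions: a pair's difference changes by a median of 0.1 kcal/mol, against 3.1 kcal/mol for a reaction energy alone, both as sizes; in eight pairs out of ten the change is 0.4 kcal/mol or less; a lower member is named at M06-2X/def2-TZVP in 315 pairs; at ωB97M-V/def2-TZVP that member stays lower in 292, gives way in none, and the call is too close in 23; this pair was itself counted.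

On a further pair from this class, carry the difference at M06-2X/def2-TZVP over unchanged; eight times out of ten the difference at ωB97M-V/def2-TZVP lies within 0.4 kcal/mol of that; in 292 of the 315 ranked pairs the lower member stays the same; the 0.1 kcal/mol of a difference compares with 3.1 kcal/mol for a reaction energy on its own: at least double; the 0.4 kcal/mol reflects how the differences scatter, not how accurate either level is.

Held against that rule, this pair's difference changes by 0.5 kcal/mol, outside the rule's 0.4 kcal/mol; the ranking is the same both times: the 3,5-difluorophenyl member lies lower at M06-2X/def2-TZVP and at ωB97M-V/def2-TZVP.

How often such an estimate holds was counted on some computed cases of the class; for further cases it may hold less often.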